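Start by reading the groups off the drawing: `C=C(C)/[C:9](=[N:6]/[H])[O:5]C.C[C:3]#[CH:1]>>C=C(C)[C:9]#[N:6].C[C:3](=[CH2:1])[O:5]C`. Take `[H]/[N:6]=[C:9](\[O:5]C)C(=C)C` and look at C9. It carries three things: an isopropenyl group, the methoxy oxygen O5, and a double bond to N6. The nitrogen N6 in turn carries the hydrogen H6. Now take `[CH:1]#[C:3]C`. Its carbons C3 and C1 are joined by a triple bond, C3 bears a methyl group, and C1 bears its own hydrogen.

Which bonds must change to get from left to right? Two bonds form, C1-H6 and C3-O5, and two break, H6-N6 and O5-C9. Meanwhile C9-N6 rises to a triple bond and C3-C1 drops to a double bond. Follow the reacting atoms round and you meet H6, N6, C9, O5, C3 and C1, a ring of six atoms at the transition state. On the right you then find `C=C(C)[C:9]#[N:6]`, where the isopropenyl group stays on C9. Beside it stands `[CH2:1]=[C:3](C)[O:5]C`, where C3 keeps its methyl group and has taken the methoxy oxygen, while C1 has taken H6.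

What would you expect from these structures alone? The forecaster assumed that neither partner would be strongly polarized. It reasoned that the transition state would have to distort the linear triple bond, stretch H6-N6 and break O5-C9 all at once. The forecaster thought that the isopropenyl group should help only a little. It judged that a neutral group transfer of this kind should be costly. And the sequence? The forecaster reasoned that the light hydrogen should move first. It expected C1-H6 to change before C3-O5, with the oxygen's transfer completing only beyond the saddle point. It pictured that lag as a path in two stages through one transition state. It expected that transition state to sit centrally.

Now turn to the calculation, and fix the conventions for what comes. Throughout, energies are given in electronic energy at B3LYP-D3(BJ)/def2-SVP in the gas phase, unless something else is named, and a barrier is counted from the complex of the two partners. Charges are IAO charges and bond orders are Wiberg bond orders in the IAO basis.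

Where do the atoms stand at the opening of the stretch, and what are the four labelled bonds doing there? At 1% of the stretch of the path in which the bonds change the electronic energy at B3LYP-D3(BJ)/def2-SVP in the gas phase is 26.2 kcal/mol above the complex of the two partners, with C1-H6 at 2.10 Å (bond order 0.03), C3-O5 at 2.23 Å (0.05), H6-N6 at 1.02 Å (0.87), O5-C9 at 1.38 Å (0.96).

Now go to the top of the climb. Where does the transition state lie? The transition state comes at 49% of the stretch of the path in which the bonds change. How high is it? The calculation gives a barrier in electronic energy above the complex of the two partners at B3LYP-D3(BJ)/def2-SVP in the gas phase that comes to 58.0 kcal/mol. The second level of theory puts beside it a barrier in electronic energy above the complex of the two partners at ωB97M-V/def2-TZVP//B3LYP-D3(BJ)/def2-SVP in the gas phase that comes to 62.6 kcal/mol. On the height, the blind forecast of 38.0 kcal/mol for the barrier in electronic energy above the complex of the two partners at B3LYP-D3(BJ)/def2-SVP in the gas phase lies 20.0 kcal/mol under the calculated value. For the place of the saddle point, the blind forecast that the transition state would be central holds: judged by how far the bond changes have come, the transition state is central.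

Do the bonds change together or one after the other? Look at each bond's midpoint in turn. C1-H6 reaches half of its change at 54% of the stretch of the path in which the bonds change, and C3-O5 reaches half of its change at 44% of that stretch. For the two bonds that break, H6-N6 reaches half of its change at 53% of that stretch, and O5-C9 reaches half of its change at 55% of that stretch. The blind forecast that the path would run in two stages does not hold: along the path the bonds change in one stage. As to the sequence, the forecast that C1-H6 would change before C3-O5 along the path has the numbers leaning against it: they put C3-O5 ahead, though not by enough on every measure for a firm call.

Now cross the saddle and look at the same four bonds once more, near the far side of the stretch. What do you find there? At 98% of the stretch of the path in which the bonds change the electronic energy at B3LYP-D3(BJ)/def2-SVP in the gas phase is 1.9 kcal/mol above the complex of the two partners, with C1-H6 at 1.09 Å (bond order 0.93), C3-O5 at 1.39 Å (0.97), H6-N6 at 2.17 Å (0.02), O5-C9 at 2.14 Å (0.09). The point at 98% of that stretch is not the path's end: its energy stands 25.8 kcal/mol above the minimum at the product end of the path. For the reaction as drawn, the calculation finds a -23.9 kcal/mol reaction energy in electronic energy between the minima at the two ends of the path at B3LYP-D3(BJ)/def2-SVP in the gas phase.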